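`CCOC(=O)[C@@H:7]([CH:9]=[CH2:4])[N+:2](C)(C)[O-:5]`

The ethyl ester group sits on C7 in the reaction as drawn, `CCOC(=O)[C@@H:7]([CH:9]=[CH2:4])[N+:2](C)(C)[O-:5]>>CCOC(=O)/[CH:7]=[CH:9]/[CH2:4][O:5][N:2](C)C`. As drawn, from left to right, this step is a [2,3]-Meisenheimer rearrangement of an allylic amine oxide. The vinyl group also stands on C7: its carbons are C9 and C4, with C4 as the methylene end. C7 bears the nitrogen N2 of the amine oxide as well. The reactant is a single uncharged molecule with two formal charges, plus on N2, which carries two methyl groups, and minus on O5. The product is a single molecule and an isomer of the reactant, with no formal charge on any atom. It is an open-chain hydroxylamine ether, in which O5 is bonded to the methylene carbon C4 and to N2. On the product side C4-O5 is the new bond, formed between the oxygen of the amine oxide and the methylene end of the vinyl group. C7-N2 breaks. C9-C7 rises to a double bond, and C4-C9 drops to a single bond. The new double bond is drawn trans, with the ester group on C7 and the methylene carbon C4 on C9 on opposite sides of it. C7 is a stereocentre in the reactant as drawn and an alkene carbon in the product. A single level serves throughout, B3LYP-D3(BJ)/def2-SVP in the gas phase, for geometries and harmonic frequencies too; throughout this class one molecule becomes another; both reaction energies are taken between the reactant and the product, each at its lowest located minimum, the reactant side's energy being taken off the product side's; ideal gases, 1 atm for each species, 298.15 K: so the free energies are defined; the entropy term is the step's change of entropy times minus the temperature, and entropy that is lost gives that term a plus sign. This step's reaction energy is -20.6 kcal/mol in electronic energy and -22.4 kcal/mol in free energy: a correction of -1.8 kcal/mol. By itself the entropy term is -1.7 kcal/mol: no molecule is gained or lost, so almost none of the free motion becomes vibration, or vibration free motion; the rest of the correction, -0.1 kcal/mol, is zero-point energy and thermal enthalpy. Across all classes, over 17,607 computed steps in which one molecule becomes another (none larger than 26 non-hydrogen atoms), the corrections have their median at +0.1 kcal/mol; -1.6 kcal/mol to +3.1 kcal/mol holds four in five; for any such step of a class not counted here the rule by the count of molecules lets the electronic reaction energy stand as the estimate; margin 3.0 kcal/mol. Narrowed to this class (91 counted steps) the median correction is -1.8 kcal/mol and four in five fall between -2.5 kcal/mol and -1.0 kcal/mol; the step told here stands inside that range. On a further step of the class the estimate of the reaction energy in free energy is its electronic reaction energy less 1.8 kcal/mol, with a margin of 0.8 kcal/mol, that range's farthest reach from its median, which covers at least four in five of the counted steps; the margins told here describe the correction's spread, not the reaction energy's accuracy. Here the rule by the count of molecules leaves -20.6 kcal/mol as it stands, and the calculation gives -22.4 kcal/mol: a gap of 1.8 kcal/mol, inside that rule's margin of 3.0 kcal/mol. With the class's median, -20.6 kcal/mol less 1.8 kcal/mol, the estimate for this step, -22.4 kcal/mol, meets the computed value to the tenth; of the two the class's rule lands nearer.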